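`Clc1ccccc1[C:8](=[O:4])[SiH3:1]`

Start with the bonds to be made and broken, Si1-O4 and Si1-C8, and read them off `Clc1ccccc1[C:8](=[O:4])[SiH3:1]>>Clc1ccccc1[C:8][O:4][SiH3:1]`. The step drawn here, read from left to right, is a 1,2-shift of silicon from carbon to oxygen in an acylsilane. What is the reactant? You have a carbonyl carbon, C8, double-bonded to O4 and single-bonded to Si1 and to a benzene ring. Where is the chlorine? It stands on the ring carbon next to the one that bears C8, in the ortho position. And Si1? It carries three hydrogens beside its bond to C8. Now look at the change itself: Si1-O4 forms as the new bond, Si1-C8 breaks, and Si1 passes from C8 to O4. C8-O4 drops to a single bond. What do you have in the product? O4 joins Si1 and C8. C8 has two bonds, one to O4 and one to the ring, and it bears no hydrogen: as drawn, it is a neutral carbene carbon. A barrier is counted from the reactant at its lowest located minimum; the geometries are those optimised in the gas phase, and a solvent model enters by single-point energies on them; the barriers told here are electronic energies, all at B3LYP-D3(BJ)/def2-SVP. In the gas phase this step's barrier is 35.2 kcal/mol; in a conductor-like polarizable continuum model of toluene it is 35.3 kcal/mol, and the shift is +0.1 kcal/mol. Taking the 105 counted steps of the class together, this change of medium moves the barrier by +0.5 kcal/mol in the median; +0.1 kcal/mol to +0.9 kcal/mol covers eight of ten steps; this step belongs to those counted and lies at the lower edge of that span. Turning to a further step of this class, to get the barrier in the conductor-like model of toluene, add 0.5 kcal/mol to the one in the gas phase; the margin that goes with the estimate is 0.4 kcal/mol (so far does the span reach from its median); the margin tells how well the one medium's barrier can stand in for the other's, nothing on the continuum model's accuracy; at 0.4 kcal/mol the margin is over half of the median's 0.5 kcal/mol: the rule says which way the barrier shifts rather than how far. Carried out on this step, the rule gives 35.2 kcal/mol plus 0.5 kcal/mol, that is 35.7 kcal/mol, while the conductor-like model of toluene gives 35.3 kcal/mol, and that leaves 0.4 kcal/mol, inside the margin; the barrier in the gas phase, left as it is, lies 0.1 kcal/mol from the value computed in the conductor-like model of toluene: nearer than the rule's estimate.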